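Let us begin with what the forecaster could see, and what it could not. Here is the drawn step: `c1(nc[n:8]c2c1nc[nH]2)N1CCC2(NC[C@@H](CC2)C(N(C)C)=O)CC1.[CH3:9][Cl:2]>>c12c([nH]cn1)[n+:8](cnc2N1CCC2(CC[C@H](CN2)C(N(C)C)=O)CC1)[CH3:9].[Cl-:2]`. In kind, the step is a halide displacement at carbon by the ring nitrogen of a pyridine-type heteroarene. On the left, N8 is a ring nitrogen of the substrate that carries no hydrogen, and the chloromethane has its C9 bonded to Cl2. On the right, N8 bears the methyl group and a positive charge, and chloride stands apart as an anion. So N8-C9 forms and C9-Cl2 breaks. The forecaster could see these structures and these two bonds, and it could see no energy and no length from the calculation.

What would you reason from that alone? The forecaster reasoned that two neutral molecules would turn into an ion pair with nothing to stabilise the growing charge. It expected that to push the barrier up. It thought the dialkylamino group and the fused five-membered ring would make N8 a good donor, and that this would bring the barrier down. The forecaster also reasoned that the departing chloride could lean toward the hydrogen on the neighbouring ring nitrogen, and that this would help further. Joining two molecules into one would add a free-energy cost on top of the electronic barrier, in the forecaster's view.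

And the transition state? The forecaster expected C9-Cl2 to be stretched well beyond its normal length. It expected N8-C9 to be clearly longer than the final bond. From those arguments it guessed one figure for the barrier and one length for each bond.

Now for the calculation. The scale is gas-phase free energy (low modes treated after Grimme, 298 K, 1 atm), from the separate molecules, where nothing else is named. The energies and geometries were produced by a neural network potential named OrbMol v2.

How high is the step, then? The computation gives a barrier of 43.5 kcal/mol. The blind guess of 30.0 kcal/mol for the barrier ended up 13.5 kcal/mol too low. The path was followed from a single initial conformer.

What does the saddle point look like? Wiberg bond orders and charges come from GFN2-xTB. The computed structure shows N8-C9 with a bond order of 0.43 at the saddle point and C9-Cl2 with a bond order of 0.47. Which way has charge moved? The substrate has given up charge at the saddle point, and the chloromethane has taken up charge at the transition state.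

Turn now to the bond that forms. The product structure has an N8-C9 separation of 1.47 Å at the path's product end, and the saddle point has an N8-C9 separation of 1.90 Å at the transition state. The guess of 2.00 Å for N8-C9 was 0.10 Å too long.

And the bond that breaks? In the reactant you find C9-Cl2 measuring 1.79 Å at the path's start, and the saddle point shows C9-Cl2 of length 2.35 Å at the transition state. The guess of 2.30 Å for C9-Cl2 proved 0.05 Å too short. The potential imitates ωB97M-V/def2-TZVPD.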